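Look at the bonds that have to be made and broken as you read the reaction from left to right: `C/[CH:7]=[CH:9]/[CH-:4][N+:8](c1c(F)c(F)c(F)c(F)c1F)=[CH2:3]>>C[C@@H:7]1[CH2:3][N:8](c2c(F)c(F)c(F)c(F)c2F)[CH:4]=[CH:9]1`. As drawn, from left to right, this step is a 1,5-electrocyclisation of a C-vinyl azomethine ylide. Which bond is new? C3-C7 forms, and nothing in the drawing breaks. Which drawn bonds change their order? N8-C3 drops to a single bond, C9-C7 drops to a single bond, and C4-C9 rises to a double bond.

What is the reactant? It is an open chain with two formal charges, a plus on N8 and a minus on C4. C3 is a methylene end, double-bonded to N8. N8 also carries the pentafluorophenyl group and is joined to C4. C4 bears one hydrogen and is joined to C9. C9 bears one hydrogen and is double-bonded to C7, and C7 bears one hydrogen and the methyl group.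

And the product? It is a neutral molecule with a ring of five atoms: C7, C3, N8, C4 and C9. N8 now has three single bonds, to C3, to C4 and to the pentafluorophenyl group. C7 keeps its hydrogen and its methyl group, and with its bonds to C3 and C9 it is a stereocentre, drawn with one definite configuration.

The level is B3LYP-D3(BJ)/def2-SVP throughout, and the kind of energy is electronic; each barrier stands above the reactant at its lowest located minimum; a solvent model enters by single points alone, on the geometries optimised in the gas phase. From a conductor-like polarizable continuum model of acetonitrile to the SMD (solvation model based on density) continuum model of acetonitrile this step's barrier goes from 8.8 kcal/mol to 8.4 kcal/mol: the change of model shifts the barrier by -0.4 kcal/mol. In the class as counted, 169 steps, the barrier shifts by a median of -0.5 kcal/mol, in eight of ten steps by -0.6 kcal/mol to -0.3 kcal/mol; this step, itself counted, lies within that span. As for a further step of this class, the barrier in the SMD model of acetonitrile is estimated as the one in the conductor-like model of acetonitrile less 0.5 kcal/mol, in most cases within 0.2 kcal/mol, the farthest that the span runs from its median; what the margin covers is the shift's spread among the counted steps, not a model's error. With this step's own numbers the rule reads 8.8 kcal/mol less 0.5 kcal/mol, or 8.3 kcal/mol, while the SMD model of acetonitrile gives 8.4 kcal/mol, a distance of 0.1 kcal/mol, inside the margin; with nothing taken off the gap would be 0.4 kcal/mol.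

How often such an estimate holds was counted on some computed cases of the class; for further cases it may hold less often.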